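In `COC(=O)c1ccc([C:6]2=[C:5](Cl)[C:2](=[O:1])[C:7](=[O:4])[O:3]2)cc1>>COC(=O)c1ccc([C:6]([C:5](Cl)=[C:2]=[O:1])=[O:3])cc1.[C-:7]#[O+:4]` the bonds to be broken are O3-C7 and C7-C2, and no bond has to be made between atoms that stand apart in the reactant. As drawn, from left to right, this step is a loss of carbon monoxide from a furan-2,3-dione to an alpha-oxoketene. The reactant is a neutral five-membered ring of O3, C6, C5, C2 and C7. O3 is its one ring oxygen, bonded to C6 and C7. C7 and C2 are neighbouring ring carbons, and each carries a carbonyl oxygen outside the ring: O4 on C7, O1 on C2. C5 and C6 are joined by the ring's carbon-carbon double bond. C5 bears a chlorine atom and is bonded to C2. C6 bears a benzene ring, and that benzene ring carries a methyl ester group para to C6. Neither the ester group nor the benzene ring has a bond among those that change, and the chlorine atom stays on C5. Breaking O3-C7 and C7-C2 frees C7 from the ring, with O4 as its sole partner. C7-O4, a double bond in the reactant, is drawn as a triple bond in carbon monoxide, with a formal negative charge on C7 and a formal positive charge on O4. The atoms O3, C6, C5 and C2 now form an open chain. O3-C6 rises to a double bond, and C6 is a ketone carbon between the benzene ring and C5. C5-C6 drops to a single bond. C2-C5 rises to a double bond, and C2 is the central carbon of a ketene. C2-O1 is drawn as a double bond on both sides. Gas phase, electronic energies, barriers from the reactant at its lowest located minimum; the geometries come from B3LYP-D3(BJ)/def2-SVP. At B3LYP-D3(BJ)/def2-SVP this step's barrier is 35.1 kcal/mol, at B3LYP-D3(BJ)/def2-TZVP 31.3 kcal/mol: a move by -3.8 kcal/mol. That move has a median of -3.4 kcal/mol in its class (219 steps computed alike) and runs from -4.3 kcal/mol to -2.9 kcal/mol in eight of ten: this step lies inside that span. The barrier at B3LYP-D3(BJ)/def2-SVP with the class's median added came within 0.9 kcal/mol of the barrier at B3LYP-D3(BJ)/def2-TZVP in eight of ten or more of these steps: allow for as much on a next step of the class. For this step too the sum came within the allowance: 31.7 kcal/mol, 0.4 kcal/mol from its barrier at B3LYP-D3(BJ)/def2-TZVP.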